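Notes to self on one step, as drawn: `[CH2:9]=[O+:3][O-:2].CC(=O)N(C)[C:7](C)=[CH2:8]>>CC(=O)N(C)[C@@:7]1(C)[O:2][O:3][CH2:9][CH2:8]1`.

On seeing the structures, the forecaster thought that the amide nitrogen would push electron density onto C8 and make that carbon the nucleophilic end of the alkene. It reasoned that C7 could then carry positive charge with help from the same nitrogen lone pair.

The step drawn here, read from left to right, is a 1,3-dipolar cycloaddition of a carbonyl oxide to an alkene.

Partner A is `[CH2:9]=[O+:3][O-:2]`, which bears O2, O3 and C9, and partner B is `[CH2:8]=[C:7](C)N(C)C(C)=O`, which bears C7 and C8.

Reading the drawing before going on: in partner A, O3 is the middle atom, bonded to both C9 and O2, and those two outer atoms are the ends that react. In partner B, C8 is the methylene end of the alkene, and C7 carries a methyl group and the nitrogen, which in turn bears a second methyl group and an acetyl group. C9-C8 forms and O2-C7 forms, so two bonds form. The product `CC(=O)N(C)[C@]1(C)CCOO1` has a five-membered ring with two neighbouring oxygens in it.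

The forecaster reasoned that partner A would be polarized the opposite way, with an electrophilic C9 next to the positive O3 and a nucleophilic, negatively charged O2. It concluded that C8 should attack C9, and that O2 should close onto C7 behind it. The forecaster expected C9-C8 to be the shorter contact at the saddle point, and O2-C7 should stay long. The forecaster argued that partners this well matched should face a low barrier above the separated molecules. It inferred that the transition state should lie early, with little bond formation at the oxygen end.

Now the calculation, and energies go first. For these notes, unless something else is named, an energy here is an electronic energy at ωB97X-D/def2-TZVP on geometries from B3LYP-D3(BJ)/def2-SVP in the gas phase, and a barrier is counted from the separated molecules. How high is the saddle point? Starting from the partners already bound to each other, the calculation has a barrier in electronic energy above the complex of the two partners at ωB97X-D/def2-TZVP//B3LYP-D3(BJ)/def2-SVP in the gas phase that comes to 3.5 kcal/mol. Starting from the two molecules apart, it has a barrier in electronic energy above the separated molecules at ωB97X-D/def2-TZVP//B3LYP-D3(BJ)/def2-SVP in the gas phase that comes to -3.9 kcal/mol. The blind forecast of 4.5 kcal/mol for the barrier in electronic energy above the separated molecules at ωB97X-D/def2-TZVP//B3LYP-D3(BJ)/def2-SVP in the gas phase lies 8.4 kcal/mol over the calculated value. The separated molecules first bind to a complex that lies 7.4 kcal/mol below them; the saddle point lies above that complex and below the separated molecules: hence the minus sign. For the step from end to end, the computed figure is a reaction energy of -70.6 kcal/mol in electronic energy between the separate, relaxed molecules of the two sides at ωB97X-D/def2-TZVP//B3LYP-D3(BJ)/def2-SVP in the gas phase.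

On to the geometry. For everything from here on, by bond order is meant the Wiberg bond order in the IAO basis, by charge the IAO charge, at B3LYP-D3(BJ)/def2-SVP. The optimised saddle point carries a single imaginary frequency of 180i cm-1. What does that mode do to the two contacts? Of the stretching of the two forming bonds in the imaginary mode, C9-C8 makes up 75%, and of the stretching of the two forming bonds in the imaginary mode, O2-C7 makes up 25%. The carbon-carbon contact comes out as C9-C8 measuring 2.40 Å at the transition state. The forecast of 2.05 Å for C9-C8 is 0.35 Å shorter than the calculated value. The contact on the oxygen side stands at O2-C7 measuring 2.65 Å. And for that distance, the forecast of 2.55 Å for O2-C7 is 0.10 Å shorter than the calculated value and counts as a hit. For scale, the finished ring has C9-C8 measuring 1.53 Å at the product end of the path and O2-C7 measuring 1.45 Å.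

How do the frontier orbitals line up? On one side stand the HOMO of partner B at -6.0 eV at B3LYP-D3(BJ)/def2-SVP and the LUMO of partner B at 0.1 eV at B3LYP-D3(BJ)/def2-SVP. On the other side stand the HOMO of partner A at -6.7 eV at B3LYP-D3(BJ)/def2-SVP and the LUMO of partner A at -2.6 eV at B3LYP-D3(BJ)/def2-SVP. The gap from the HOMO of partner A to the LUMO of partner B at B3LYP-D3(BJ)/def2-SVP, 6.8 eV, is larger than the gap from the HOMO of partner B to the LUMO of partner A at B3LYP-D3(BJ)/def2-SVP, 3.5 eV. Which way has charge moved between the two molecules by the saddle point? Partner B has given up 0.13 e of charge at the transition state, and partner A has taken up 0.13 e of charge at the transition state.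

Now the bonding. The two new contacts carry a bond order of 0.22 for C9-C8 at the transition state and a bond order of 0.10 for O2-C7. The two bonds drawn double in the partners carry a bond order of 1.45 for C9-O3 and a bond order of 1.63 for C8-C7. Measured on the way to the product, C9-C8 has covered 21% of the way to its product bond order, and O2-C7 has covered 11% of the way to its product bond order. On average the two forming bonds stand at 16% of their change in bond order.

Last item, the look of the saddle point as a whole. The blind forecast that the transition state would be early holds: the saddle point is early.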